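Two substituents sit on the reacting atoms in `Clc1ccc([N:4]=[N+:8]=[N-:5])cc1.CO[C:9]#[CH:7]>>CO[c:9]1[n:4](-c2ccc(Cl)cc2)[n:8][n:5][cH:7]1`: a para-chlorophenyl ring on N4 and a methoxy group on C9. N8 is the central nitrogen of the azide, N5 is its terminal nitrogen and carries no substituent, and C7, the other alkyne carbon, carries a hydrogen. Two new bonds form, N4-C9 and N5-C7, and the atoms N4, N8, N5, C7 and C9 close into a ring of five atoms in the product. The nitrogen that bears the ring and the carbon that bears the methoxy group become neighbours there. As drawn, from left to right, this step is a 1,3-dipolar cycloaddition of an azide to an alkyne.

Between these two molecules and the product lies a saddle point. How high is it? And what does that height become when the kind of energy is exchanged, since one saddle point can be quoted as several correct numbers? For all that comes next, unless the sentence names something else, read every energy as electronic energy at ωB97M-V/def2-TZVP on geometries from B3LYP-D3(BJ)/def2-SVP in the gas phase and every barrier as measured from the separated molecules.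

On this footing, the calculation finds an 18.2 kcal/mol barrier in electronic energy above the separated molecules at ωB97M-V/def2-TZVP//B3LYP-D3(BJ)/def2-SVP in the gas phase. Zero-point energy is the first term to enter, and the saddle point then stands at an 18.8 kcal/mol barrier in electronic energy with zero-point energy above the separated molecules at ωB97M-V/def2-TZVP//B3LYP-D3(BJ)/def2-SVP in the gas phase. The barrier, counted from the separated molecules, moves by 0.6 kcal/mol when electronic energy with zero-point energy takes the place of electronic energy at B3LYP-D3(BJ)/def2-SVP in the gas phase: the two values count as about the same. Enthalpy is the next kind of energy, with an 18.5 kcal/mol barrier in enthalpy above the separated molecules at ωB97M-V/def2-TZVP//B3LYP-D3(BJ)/def2-SVP in the gas phase. The barrier, counted from the separated molecules, moves by 0.3 kcal/mol when enthalpy takes the place of electronic energy at B3LYP-D3(BJ)/def2-SVP in the gas phase: the two values count as about the same.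

What happens on the step to free energy? The free energy of activation is the difference in Gibbs free energy between the saddle point and the reactants at a given temperature and standard state. The barrier, counted from the separated molecules, rises by 11.6 kcal/mol when free energy (harmonic, 1 atm) takes the place of electronic energy at B3LYP-D3(BJ)/def2-SVP in the gas phase. This places the saddle point at a 29.8 kcal/mol barrier in free energy (harmonic, 1 atm) above the separated molecules at ωB97M-V/def2-TZVP//B3LYP-D3(BJ)/def2-SVP in the gas phase. The treatment of the low modes is a further choice, and with it the computed value is a 31.3 kcal/mol barrier in free energy (low modes after Grimme, 1 atm) above the separated molecules at ωB97M-V/def2-TZVP//B3LYP-D3(BJ)/def2-SVP in the gas phase. The standard state is the last choice on this path. The harmonic treatment then comes to a 27.9 kcal/mol barrier in free energy (harmonic, 1 M) above the separated molecules at ωB97M-V/def2-TZVP//B3LYP-D3(BJ)/def2-SVP in the gas phase. With the low modes after Grimme, the same standard state gives a 29.4 kcal/mol barrier in free energy (low modes after Grimme, 1 M) above the separated molecules at ωB97M-V/def2-TZVP//B3LYP-D3(BJ)/def2-SVP in the gas phase. The barrier, counted from the separated molecules, rises by 11.2 kcal/mol when free energy (low modes after Grimme, 1 M) takes the place of electronic energy at B3LYP-D3(BJ)/def2-SVP in the gas phase.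

Where does the step lead, once the ring has closed? The path has a reaction energy that comes to -70.4 kcal/mol in electronic energy between the minima at the two ends of the path at B3LYP-D3(BJ)/def2-SVP in the gas phase. The step also has a reaction energy that comes to -72.5 kcal/mol in electronic energy between the minima at the two ends of the path at ωB97M-V/def2-TZVP//B3LYP-D3(BJ)/def2-SVP in the gas phase.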